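`C/[N+:7]([O-:1])=[N:6]/C(F)(F)F.CO[CH:2]=[CH2:5]`

The bonds of this step change in a ring of five atoms at the saddle point, O1, N7, N6, C5 and C2, and the transition state is exo. What has to be known before any number for it can be weighed? The structures come before the energies. In `C/[N+:7]([O-:1])=[N:6]/C(F)(F)F`, N7 carries O1 and a methyl group and is drawn doubly bonded to N6, and N6 bears the trifluoromethyl group. In `[CH2:5]=[CH:2]OC`, C2 bears the methoxy group and is doubly bonded to the methylene end, C5. Going to `CO[C@H:2]1[CH2:5][N:6](C(F)(F)F)[N:7](C)[O:1]1`, two bonds form, N6-C5 and O1-C2. N6-N7 drops to a single bond, and C5-C2 drops to a single bond as well.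

Where was this saddle point located? It was optimised at B3LYP-D3(BJ)/def2-SVP, and so were the minima on both sides; every other level here is a single point on those geometries. Two questions stay open. How much does the barrier depend on the level at which the energy is taken? And how much does the energy of the whole step depend on it?

Unless something else is named, an energy here is an electronic energy at B3LYP-D3(BJ)/def2-SVP in the gas phase, and a barrier is counted from the separated molecules.

Does a change of basis set alone matter for this saddle point? Set against B3LYP-D3(BJ)/def2-SVP, B3LYP-D3(BJ)/6-31G(d)//B3LYP-D3(BJ)/def2-SVP moves the barrier, counted from the separated molecules, by 0.6 kcal/mol, which counts as about the same, both in electronic energy in the gas phase. What of another functional on that same basis set? Set against B3LYP-D3(BJ)/def2-SVP, M06-2X/6-31G(d)//B3LYP-D3(BJ)/def2-SVP raises the barrier, counted from the separated molecules, by 2.5 kcal/mol, both in electronic energy in the gas phase. And a third functional, taken with a further basis set? Set against B3LYP-D3(BJ)/def2-SVP, ωB97X-D/6-311+G(d,p)//B3LYP-D3(BJ)/def2-SVP raises the barrier, counted from the separated molecules, by 6.8 kcal/mol, both in electronic energy in the gas phase. One level remains, that third functional on the remaining basis set. Set against B3LYP-D3(BJ)/def2-SVP, ωB97X-D/def2-TZVP//B3LYP-D3(BJ)/def2-SVP raises the barrier, counted from the separated molecules, by 9.6 kcal/mol, both in electronic energy in the gas phase.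

A shift leaves open the height it starts from, so how high is the saddle point at each level? At the geometry's own level the calculation gives a 16.2 kcal/mol barrier in electronic energy above the separated molecules at B3LYP-D3(BJ)/def2-SVP in the gas phase. Next in the same order stands a 15.6 kcal/mol barrier in electronic energy above the separated molecules at B3LYP-D3(BJ)/6-31G(d)//B3LYP-D3(BJ)/def2-SVP in the gas phase. Then comes an 18.7 kcal/mol barrier in electronic energy above the separated molecules at M06-2X/6-31G(d)//B3LYP-D3(BJ)/def2-SVP in the gas phase. After it stands a 23.0 kcal/mol barrier in electronic energy above the separated molecules at ωB97X-D/6-311+G(d,p)//B3LYP-D3(BJ)/def2-SVP in the gas phase. The sequence ends with a 25.8 kcal/mol barrier in electronic energy above the separated molecules at ωB97X-D/def2-TZVP//B3LYP-D3(BJ)/def2-SVP in the gas phase.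

The second question concerns the two ends of the step, and the same five levels answer it in the same order. The geometry's own level has a reaction energy in electronic energy between the separate, relaxed molecules of the two sides at B3LYP-D3(BJ)/def2-SVP in the gas phase that comes to -27.3 kcal/mol. Next stands a reaction energy in electronic energy between the separate, relaxed molecules of the two sides at B3LYP-D3(BJ)/6-31G(d)//B3LYP-D3(BJ)/def2-SVP in the gas phase that comes to -28.8 kcal/mol. Then comes a reaction energy in electronic energy between the separate, relaxed molecules of the two sides at M06-2X/6-31G(d)//B3LYP-D3(BJ)/def2-SVP in the gas phase that comes to -38.3 kcal/mol. After it stands a reaction energy in electronic energy between the separate, relaxed molecules of the two sides at ωB97X-D/6-311+G(d,p)//B3LYP-D3(BJ)/def2-SVP in the gas phase that comes to -28.4 kcal/mol. The sequence ends with a reaction energy in electronic energy between the separate, relaxed molecules of the two sides at ωB97X-D/def2-TZVP//B3LYP-D3(BJ)/def2-SVP in the gas phase that comes to -26.1 kcal/mol.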